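Which bonds have to change in `COC(=O)[C:6]1=[C:3](C2OCCO2)[CH2:4][S:5](=O)(=O)[CH2:7]1>>COC(=O)[C:6]([C:3](C1OCCO1)=[CH2:4])=[CH2:7].O=[S:5]=O`? Two bonds must break, C4-S5 and C7-S5, and both belong to the sulfur atom S5, which carries two oxygens. Read the drawing atom by atom: the starting ring has five members, C3, C4, S5, C7 and C6, with a double bond between C3 and C6. C3 bears a second five-membered ring with two oxygens in it, and C6 bears the ester group. On the product side, C4-C3 rises to a double bond, C6-C7 rises to a double bond, and C3-C6 drops to a single bond. S5 leaves with both its oxygens as a small molecule of its own. As drawn, from left to right, this step is a cheletropic loss of sulfur dioxide from a 3-sulfolene to a diene.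

A careful reader asks what any energy of this step stands on. The saddle point and the minima on both sides were optimised at B3LYP-D3(BJ)/def2-SVP, and every other level is a single point on those geometries. Three questions stay open. How high is the barrier at each level? What do the same levels give for the energy between the two sides? How far does each single point lie from the level of the geometry? Barriers are counted from the reactant at its lowest located minimum; unless something else is named they are given in electronic energy, in the gas phase, at B3LYP-D3(BJ)/def2-SVP.

The starting figure for this step is a 17.7 kcal/mol barrier in electronic energy above the reactant at its lowest located minimum at B3LYP-D3(BJ)/def2-SVP in the gas phase. One single point on those structures gives a 21.2 kcal/mol barrier in electronic energy above the reactant at its lowest located minimum at B3LYP/6-31G(d)//B3LYP-D3(BJ)/def2-SVP in the gas phase. A further single point yields a 31.9 kcal/mol barrier in electronic energy above the reactant at its lowest located minimum at PBE0-D3(BJ)/def2-TZVP//B3LYP-D3(BJ)/def2-SVP in the gas phase. The remaining one delivers a 27.0 kcal/mol barrier in electronic energy above the reactant at its lowest located minimum at ωB97X-D/def2-SVP//B3LYP-D3(BJ)/def2-SVP in the gas phase.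

A barrier leaves the other end of the path unspoken. What separates the reactant from the diene and the sulfur dioxide, once the two products stand apart? At the level of the geometry, the step carries a reaction energy in electronic energy between the separate, relaxed molecules of the two sides at B3LYP-D3(BJ)/def2-SVP in the gas phase that comes to 10.6 kcal/mol. The next single point shows a reaction energy in electronic energy between the separate, relaxed molecules of the two sides at B3LYP/6-31G(d)//B3LYP-D3(BJ)/def2-SVP in the gas phase that comes to 5.2 kcal/mol. The third level brings a reaction energy in electronic energy between the separate, relaxed molecules of the two sides at PBE0-D3(BJ)/def2-TZVP//B3LYP-D3(BJ)/def2-SVP in the gas phase that comes to 26.5 kcal/mol. The fourth has a reaction energy in electronic energy between the separate, relaxed molecules of the two sides at ωB97X-D/def2-SVP//B3LYP-D3(BJ)/def2-SVP in the gas phase that comes to 13.8 kcal/mol.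

Now back to the saddle point, with each single point set against the level of the geometry, in the same order. How large is each shift, and in which direction? In electronic energy in the gas phase, the change from B3LYP-D3(BJ)/def2-SVP to B3LYP/6-31G(d)//B3LYP-D3(BJ)/def2-SVP raises the barrier, counted from the reactant at its lowest located minimum, by 3.5 kcal/mol. For the third level, in electronic energy in the gas phase, the change from B3LYP-D3(BJ)/def2-SVP to PBE0-D3(BJ)/def2-TZVP//B3LYP-D3(BJ)/def2-SVP raises the barrier, counted from the reactant at its lowest located minimum, by 14.2 kcal/mol. For the fourth, in electronic energy in the gas phase, the change from B3LYP-D3(BJ)/def2-SVP to ωB97X-D/def2-SVP//B3LYP-D3(BJ)/def2-SVP raises the barrier, counted from the reactant at its lowest located minimum, by 9.2 kcal/mol. Outside that comparison, ωB97M-V/def2-TZVP, which benchmarks usually find more accurate, gives this step a barrier of 32.4 kcal/mol and a reaction energy of +18.0 kcal/mol on the same geometries.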